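A: What has to happen in `N#CC[N:5]=[N+:2]=[N-:6].O=[N+]([O-])[CH:3]=[CH2:9]>>N#CC[N:5]1[N:2]=[N:6][CH2:9][C@H:3]1[N+](=O)[O-]`, and how high is the barrier?

B: Start with the bonds. N5-C3 forms and N6-C9 forms, and these are the two new bonds of this step. N5-N2 drops to a single bond, and C3-C9 drops to a single bond. Neither of those pairs comes apart: each pair of atoms stays joined in the product. N2-N6 is drawn as a double bond on both sides of the arrow.

Now look at each partner as drawn. The azide is a chain of three nitrogens, N5, N2 and N6. N2 stands in the middle and bears a formal plus charge, and N6 stands at the end and bears a formal minus charge. N5, at the other end, carries a methylene group, and that methylene carries the cyano group. The second partner, nitroethene, has two carbons joined by a double bond. C3 carries the nitro group and one hydrogen, and C9 is the methylene end with two hydrogens.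

Put the partners side by side. The two ends of the nitrogen chain each take one carbon: N5 joins C3, and N6 joins C9. N2 gains no bond to carbon. A ring closes, and the product `N#CC[N:5]1[N:2]=[N:6][CH2:9][C@H:3]1[N+](=O)[O-]` has five ring atoms in the order N5, N2, N6, C9, C3. Three of them are nitrogens and two are carbons. The cyanomethyl group on N5 and the nitro group on C3 now stand on neighbouring ring atoms, and C3 is a stereocentre as drawn. The formal charges of the nitrogen chain are gone in the product, and the nitro group keeps its own. At the transition state the reacting atoms form a ring of five atoms.

How high is the pass to that ring?

Energies are electronic, at B3LYP-D3(BJ)/def2-SVP; the barrier is counted from the complex of the two partners; each number in a solvent rests on single points at the gas-phase geometries and is set against the gas phase; 0.5 kcal/mol or less counts as about the same.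

The calculation gives this step a barrier of 19.4 kcal/mol in the gas phase.

For acetonitrile, the conductor-like model lowers the barrier by 0.6 kcal/mol; SMD lowers it by 1.1 kcal/mol.

For toluene, the conductor-like model lowers the barrier by 0.3 kcal/mol; SMD lowers it by 0.7 kcal/mol: the first counts as about the same as in the gas phase.

Between the two solvents in the conductor-like model the barrier differs by 0.3 kcal/mol, which counts as about the same.

By charge is meant the IAO charge.

The labelled atoms are the nitrogens N5, N2 and N6 and the carbons C3 and C9, and the bonds that change at them are N5-C3, N6-C9, N5-N2, C3-C9 and N2-N6.

At the transition state the labelled atoms bear 0.24 e less charge, signs aside, than at the reactant end of the path.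

Of every 100 steps computed alike whose labelled atoms bear over 0.10 e less charge, signs aside, at the transition state, acetonitrile in the conductor-like model lowers the barrier in 31, leaves it about the same in 37 and raises it in 32: this step is one of the 31 with the lower barrier; in SMD acetonitrile lowers this step's barrier.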